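`CCC/[C:1](=[CH:8]/[CH:3]=[N:7]/C)[O:6][C:4](C)=O`

N7-C4 has to be made and O6-C4 has to be broken in `CCC/[C:1](=[CH:8]/[CH:3]=[N:7]/C)[O:6][C:4](C)=O>>CCC[C:1](/[CH:8]=[CH:3]\[N:7](C)[C:4](C)=O)=[O:6]`.

As drawn, from left to right, this step is a 1,5-shift of an acyl group from oxygen to nitrogen.

What is the starting molecule? It is an enol ester. O6 joins C1 to C4, the carbonyl carbon of an acetyl group. C1 carries a propyl group and a double bond to C8. C8 is joined by a single bond to C3, and C3 is doubly bonded to N7, an imine nitrogen that carries a methyl group.

What happens at the acyl carbon? C4 passes from O6 to N7, taking its methyl group and its carbonyl oxygen with it.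

What does the product look like at its two ends? C1 is a ketone carbon, bound to the propyl group, C8 and O6. N7 is an amide nitrogen, bound to the methyl group, C3 and C4.

What becomes of the bonds in between? C1-O6 rises to a double bond. C8-C1 drops to a single bond. C3-C8 rises to a double bond. N7-C3 drops to a single bond.

As its zero a barrier has the reactant at its lowest located minimum; a solvent model enters by single points alone, on the geometries optimised in the gas phase; barriers are told in electronic energy, at B3LYP-D3(BJ)/def2-SVP.

For this step a barrier of 7.4 kcal/mol in the gas phase stands beside one of 6.3 kcal/mol in a conductor-like polarizable continuum model of acetonitrile; that makes a shift of -1.1 kcal/mol.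

Among the steps counted for the class, 155 in all, the barrier shifts by a median of -1.8 kcal/mol, in eight of ten steps by -2.9 kcal/mol to -0.5 kcal/mol; this step belongs to those counted and lies within that span.

For a further step that belongs to this class, take 1.8 kcal/mol off its barrier in the gas phase to estimate the one in the conductor-like model of acetonitrile; the margin that goes with the estimate is 1.3 kcal/mol, the span's greatest distance from the median; the margin tells how well the one medium's barrier can stand in for the other's, nothing on the continuum model's accuracy; at 1.3 kcal/mol the margin is over half of the median's 1.8 kcal/mol: the rule says which way the barrier shifts rather than how far.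

Carried out on this step, the rule gives 7.4 kcal/mol less 1.8 kcal/mol, that is 5.6 kcal/mol, while the conductor-like model of acetonitrile gives 6.3 kcal/mol, so that 0.7 kcal/mol lies between the two, inside the margin; without the 1.8 kcal/mol of the rule the gap is 1.1 kcal/mol.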